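Bonds to track in `CC[S:6]([CH2:3][CH3:4])=[N:9]S(=O)(=O)COC>>[CH2:4]=[CH2:3].CC[S:6][NH:9]S(=O)(=O)COC`: H4-N9 forms, while H4-C4 breaks and C3-S6 breaks. The step drawn here, read from left to right, is a syn elimination of a sulfilimine over five centres, the nitrogen taking the beta hydrogen, giving an alkene and a sulfenamide.

Left side, one molecule: the sulfilimine. S6 has three partners there: C3, the methylene carbon of a second ethyl group, and N9, which is drawn with a double bond to S6. C3 is the methylene carbon of the reacting ethyl group and carries two hydrogens besides its links to S6 and C4. C4 is the methyl carbon of that group, and H4 is one of its three hydrogens. N9 has no hydrogen on this side. Its other partner is a sulfonyl sulfur, which bears two oxygens and a methylene carbon with a methoxy group on it.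

Right side, two molecules. One is ethene, built from C3 and C4 alone, each with two hydrogens, and C4-C3 rises to a double bond. The other is the sulfenamide. Its S6 has two partners, the remaining ethyl group and N9, and the sulfur-nitrogen bond is drawn single. Its N9 has three partners: S6, the former H4 and the sulfonyl sulfur. No atom on either side is drawn with a formal charge.

The comparison is of electronic energies in the gas phase; one set of geometries, optimised at B3LYP-D3(BJ)/def2-SVP, serves both levels; by reaction energy is meant the difference between the separate, relaxed molecules of the two sides. For this step the calculation gives a reaction energy of -3.8 kcal/mol at B3LYP/def2-SVP and of 3.5 kcal/mol at B3LYP-D3(BJ)/def2-SVP: a shift of +7.3 kcal/mol; the reaction energy's sign turns between the two levels. For this class (95 counted steps), the same change of level shifts the reaction energy by +6.2 kcal/mol in the median, by +5.5 kcal/mol to +9.0 kcal/mol in eight of ten; among those counted, this step lies inside that span. For a further step of this class, the reaction energy at B3LYP-D3(BJ)/def2-SVP is estimated as the one at B3LYP/def2-SVP plus 6.2 kcal/mol, with a margin of 2.8 kcal/mol, as far as that span reaches from the median; such a margin covers the move from one level to the other and says nothing of the error left at the second. This step by the rule: -3.8 kcal/mol plus 6.2 kcal/mol comes to 2.4 kcal/mol; the calculation at B3LYP-D3(BJ)/def2-SVP has 3.5 kcal/mol, a gap of 1.1 kcal/mol, inside the margin; if the 6.2 kcal/mol is left out, the gap comes to 7.3 kcal/mol.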